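How much of this step can be worked out from the structures alone, before any calculation is done?

Let us begin with what the forecaster could see: the structures, the bonds that change, the level and the medium. It could see no energy, length, charge or bond order from the calculation. The reaction as it was drawn is `[CH:3]#[N+:8][CH2-:2].COC(=O)[C:7]#[C:4]C>>COC(=O)[C:7]1=[C:4](C)[CH:3]=[N:8][CH2:2]1`. As drawn, from left to right, this step is a 1,3-dipolar cycloaddition of a nitrile ylide to an alkyne. Partner A is `[CH:3]#[N+:8][CH2-:2]`, which bears C2, C3 and N8, and partner B is `C[C:4]#[C:7]C(=O)OC`, which bears C4 and C7.

Read the drawing slowly. In partner A, N8 stands between C2 and C3, with the formal positive charge on N8 and the formal negative charge on C2. In partner B, C7 bears the ester group and C4 bears the methyl group. The new bonds are C3-C4 and C2-C7, and both C4-C7 and C3-N8 are drawn triple on the left and double on the right. The product holds a five-membered ring.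

From here on, we follow the forecaster's thinking. The forecaster reasoned that two new sigma bonds would form with none broken, so the step should release a great deal of energy. It concluded that the transition state should come early, with both forming bonds still long. The forecaster judged C2 to be the most nucleophilic site of partner A, probably mistakenly, since in a simple nitrile ylide that site is usually the nitrile carbon, here C3. It judged C4 to be the most electrophilic site of partner B. The forecaster reasoned that the drawn pairing would leave this supposed best match unused, so the barrier should be somewhat raised. The forecaster guessed a height for that barrier above the complex of the two partners. It expected the two forming bonds to be fairly similar in length. It thought C2-C7 would be slightly the shorter since C2 should carry the greater share of the charge. The forecaster assumed that the methyl group on C4 would hold C3-C4 back.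

Now we can turn to the calculation. The setting, unless another is named: electronic energy, M06-2X/def2-TZVP//B3LYP-D3(BJ)/def2-SVP, the gas phase, with a barrier measured from the complex of the two partners. By bond order is meant the Wiberg bond order in the IAO basis, by charge the IAO charge, at B3LYP-D3(BJ)/def2-SVP.

Start with the whole step, which comes to a -89.5 kcal/mol reaction energy at M06-2X/def2-TZVP//B3LYP-D3(BJ)/def2-SVP in the gas phase, in electronic energy, between the minima at the two ends of the path. The path has a single stage.

How high is the climb along that path? With the saddle point and the minima on both sides kept as optimised at B3LYP-D3(BJ)/def2-SVP, the barrier in electronic energy above the complex of the two partners in the gas phase comes to 10.8 kcal/mol at B3LYP-D3(BJ)/def2-SVP, 9.8 kcal/mol at B3LYP-D3(BJ)/6-31G(d), 12.7 kcal/mol at ωB97X-D/def2-SVP, 12.7 kcal/mol at ωB97X-D/def2-TZVP and 10.8 kcal/mol at M06-2X/def2-TZVP. The blind forecast of 11.0 kcal/mol for the barrier in electronic energy above the complex of the two partners at M06-2X/def2-TZVP//B3LYP-D3(BJ)/def2-SVP in the gas phase was 0.2 kcal/mol too high, which counts as a hit.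

Next come the frontier orbitals of the two partners. The gap from the HOMO of partner A to the LUMO of partner B at B3LYP-D3(BJ)/def2-SVP, 4.7 eV, is smaller than the gap from the HOMO of partner B to the LUMO of partner A at B3LYP-D3(BJ)/def2-SVP, 6.9 eV.

What happens to the charge on each partner? Here, partner A has given up 0.17 e of charge at the transition state, and partner B has taken up 0.17 e of charge at the transition state.

Each partner also pays to reach its shape at the saddle point, and the electronic distortion energy of partner A at B3LYP-D3(BJ)/def2-SVP in the gas phase, 8.7 kcal/mol, is larger than that of partner B, 7.3 kcal/mol. On the other side of the ledger stands an electronic interaction energy of -13.0 kcal/mol between the two distorted partners at the transition state at B3LYP-D3(BJ)/def2-SVP in the gas phase.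

Now look at the geometry of the saddle point, one forming bond at a time. The optimised structure has a C3-C4 distance of 2.31 Å at the transition state. The forecast of 2.40 Å for C3-C4 was 0.09 Å too long, which counts as a hit.

The second forming bond shows a C2-C7 distance of 2.59 Å. The forecast of 2.20 Å for C2-C7 was 0.39 Å too short. The guess that C2-C7 would be the shorter forming bond does not hold.

For scale, the finished ring has a C3-C4 distance of 1.48 Å at the product end of the path and a C2-C7 distance of 1.50 Å.

How far have the forming bonds come at the saddle point? The computed values are a bond order of 0.26 for C3-C4 at the transition state and a bond order of 0.15 for C2-C7. C3-C4 has covered 23% of the way to its product bond order, and C2-C7 has covered 15% of the way to its product bond order. The two forming bonds have made 19% of their change in bond order on average. The blind forecast that the transition state would be early holds: the transition state is early.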